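Notes to self on the ring opening of `O[C:6]1(O)[CH:4]=[C:9]=[CH:5][CH2:2][CH2:3]1`. Start with what is drawn. It is a six-membered carbon ring. C6 carries two hydroxyl groups and sits between the methylene C3 and the ring carbon C4. C4, C9 and C5 make up a cumulated pair of double bonds inside the ring, with C9 in the middle. C5 is joined to the other methylene, C2, and C2 is joined to C3.

The products are `O[C:6](O)=[CH:4][C:9]#[CH:5]` and `[CH2:2]=[CH2:3]`. Two ring bonds go: C6-C3 breaks and C2-C5 breaks. That frees C2 and C3 as ethylene, where C3-C2 rises to a double bond. In the four-carbon piece that stays, C6-C4 rises to a double bond, C4-C9 drops to a single bond, and the link from C5 to C9 is drawn triple. The six reacting atoms are the six ring atoms, so the transition state is a six-membered ring as well.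

What would one expect from the structures alone? The forecaster reasoned that a cumulated diene forced into a small ring should be unhappy there. It reasoned that letting it straighten out while ethylene leaves should cut the barrier compared with an ordinary ring fragmentation of this type. On sequence, the forecaster argued that the oxygen lone pairs on C6 could support whatever character develops there as its bond to C3 stretches. It thought that the new triple bond at C5 could only appear once the pi system had started to reorganise, so C6-C3 was expected to change before C2-C5. The forecaster still pictured a single passage over one saddle point, with no intermediate expected. For the position, the forecaster reasoned that a favourable reaction should pull the saddle point forward while the stretching of two sigma bonds should push it back, and its guess was central.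

Now along the path. Conventions to fix before any number: barriers are counted from the minimum at the reactant end of the path; unless something else is named they are given in electronic energy, in the gas phase, at B3LYP-D3(BJ)/def2-SVP; the bond orders are of Wiberg's kind, in the IAO basis.

Look at the two breaking bonds near the start of the stretch: 4% into the stretch of the path in which the bonds change, the electronic energy at B3LYP-D3(BJ)/def2-SVP in the gas phase stands at 12.4 kcal/mol above the minimum at the reactant end of the path; C6-C3 is 1.81 Å long (bond order 0.85), C2-C5 is 1.57 Å long (0.97).

The top of the path is the next thing to find. The calculation gives a 43.7 kcal/mol barrier in electronic energy above the minimum at the reactant end of the path at B3LYP-D3(BJ)/def2-SVP in the gas phase. The second level, on the same geometry, gives a 50.3 kcal/mol barrier in electronic energy above the minimum at the reactant end of the path at ωB97M-V/def2-TZVP//B3LYP-D3(BJ)/def2-SVP in the gas phase. On the height: the blind forecast of 33.0 kcal/mol for the barrier in electronic energy above the minimum at the reactant end of the path at B3LYP-D3(BJ)/def2-SVP in the gas phase was 10.7 kcal/mol too low.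

Where on the path does that top sit? The transition state comes at 55% of the stretch of the path in which the bonds change. On the position: the blind forecast that the transition state would be central does not hold: judged by how far the bond changes have come, the transition state is late.

Do the two sigma bonds go one after the other? The calculation finds that C6-C3 is half changed at 42% of the stretch of the path in which the bonds change, and that C2-C5 is half changed at 52% of that stretch. On the sequence: the blind forecast that C6-C3 would change before C2-C5 along the path has the numbers leaning in its favour: they put C6-C3 ahead, though not by enough on every measure for a firm call. On the shape of the path: the forecast that the path would run in one stage holds: along the path the bonds change in one stage.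

Finally, the same two bonds at the product end, where ethylene and the enyne diol are separating: 99% into the stretch of the path in which the bonds change, the electronic energy at B3LYP-D3(BJ)/def2-SVP in the gas phase stands at 29.4 kcal/mol above the minimum at the reactant end of the path; C6-C3 is 2.69 Å long (bond order 0.04), C2-C5 is 2.56 Å long (0.06). As far as the path is followed here, the forecaster's guess of a favourable reaction is not borne out in electronic energy at this level.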